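In `C[Si](C)(C)[N:4]=[N+:8]=[N-:3]` a trimethylsilyl group sits on N4, at one end of the three-nitrogen chain; N8 stands in the middle with a formal positive charge, and N3 stands at the open end with a formal negative charge. In `c1cc([C:6]#[CH:9])ccn1` the alkyne carbon C6 carries a pyridine ring, attached at the ring position opposite the ring nitrogen, and the alkyne carbon C9 carries a hydrogen atom. The step as drawn is `C[Si](C)(C)[N:4]=[N+:8]=[N-:3].c1cc([C:6]#[CH:9])ccn1>>C[Si](C)(C)[n:4]1[n:8][n:3][c:6](-c2ccncc2)[cH:9]1`. The step drawn here, read from left to right, is a 1,3-dipolar cycloaddition of an azide to an alkyne. Two bonds form: N4-C9 joins the nitrogen bearing the silyl group to the carbon bearing hydrogen, and N3-C6 joins the open end of the chain to the carbon bearing the pyridine ring. The product `C[Si](C)(C)[n:4]1[cH:9][c:6](-c2ccncc2)[n:3][n:8]1` holds N4, N8, N3, C6 and C9 in one ring of five atoms.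

The saddle point and the minima on both sides were optimised at B3LYP-D3(BJ)/def2-SVP, and every other level named here is a single point on those structures. At the saddle point, N4, N8, N3, C6 and C9 form a ring of five atoms. How high is the barrier at each level? How far does each level stand from the level of the optimisation? What part does the dispersion term play there? Unless something else is named, an energy here is an electronic energy at B3LYP-D3(BJ)/def2-SVP in the gas phase, and a barrier is counted from the separated molecules.

The shifts come first. The first of the other levels differs in basis set and leaves the dispersion term out. With B3LYP-D3(BJ)/def2-SVP as the reference, B3LYP/6-31G(d)//B3LYP-D3(BJ)/def2-SVP gives a barrier, counted from the separated molecules, that is 5.2 kcal/mol higher, in electronic energy in the gas phase. The dispersion term has its own entry: at B3LYP-D3(BJ)/def2-SVP, in electronic energy, the D3(BJ) dispersion term lowers the barrier, counted from the separated molecules, by 6.2 kcal/mol. A change of basis set alone comes next: with B3LYP-D3(BJ)/def2-SVP as the reference, B3LYP-D3(BJ)/def2-TZVP//B3LYP-D3(BJ)/def2-SVP gives a barrier, counted from the separated molecules, that is 3.8 kcal/mol higher, in electronic energy in the gas phase. The following level changes both the functional and the basis set: with B3LYP-D3(BJ)/def2-SVP as the reference, M06-2X/6-311+G(d,p)//B3LYP-D3(BJ)/def2-SVP gives a barrier, counted from the separated molecules, that is 4.7 kcal/mol higher, in electronic energy in the gas phase. The remaining level changes the functional alone: with B3LYP-D3(BJ)/def2-SVP as the reference, ωB97X-D/def2-SVP//B3LYP-D3(BJ)/def2-SVP gives a barrier, counted from the separated molecules, that is 3.9 kcal/mol higher, in electronic energy in the gas phase.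

Now the barriers themselves, level by level. Keeping the structures of the saddle point and of the minima on both sides as B3LYP-D3(BJ)/def2-SVP gave them, the barrier in electronic energy above the separated molecules in the gas phase is 16.5 kcal/mol at B3LYP-D3(BJ)/def2-SVP, 21.7 kcal/mol at B3LYP/6-31G(d), 22.7 kcal/mol at B3LYP/def2-SVP, 20.3 kcal/mol at B3LYP-D3(BJ)/def2-TZVP, 21.2 kcal/mol at M06-2X/6-311+G(d,p) and 20.4 kcal/mol at ωB97X-D/def2-SVP.

What about the two ends of the path, the separated starting molecules and the product? The calculation gives a reaction energy of -69.3 kcal/mol at B3LYP-D3(BJ)/def2-SVP in the gas phase, in electronic energy, between the separate, relaxed molecules of the two sides. For the first single point the figure is a reaction energy of -64.0 kcal/mol at B3LYP/6-31G(d)//B3LYP-D3(BJ)/def2-SVP in the gas phase, in electronic energy, between the separate, relaxed molecules of the two sides. Next stands a reaction energy of -62.7 kcal/mol at B3LYP/def2-SVP//B3LYP-D3(BJ)/def2-SVP in the gas phase, in electronic energy, between the separate, relaxed molecules of the two sides. Then comes a reaction energy of -60.9 kcal/mol at B3LYP-D3(BJ)/def2-TZVP//B3LYP-D3(BJ)/def2-SVP in the gas phase, in electronic energy, between the separate, relaxed molecules of the two sides. The single point with a new functional and a new basis set yields a reaction energy of -69.5 kcal/mol at M06-2X/6-311+G(d,p)//B3LYP-D3(BJ)/def2-SVP in the gas phase, in electronic energy, between the separate, relaxed molecules of the two sides. The series closes with a reaction energy of -76.0 kcal/mol at ωB97X-D/def2-SVP//B3LYP-D3(BJ)/def2-SVP in the gas phase, in electronic energy, between the separate, relaxed molecules of the two sides.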